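Notes to self on the fragmentation of `N#C[C:3]1=[C:8]([N+](=O)[O-])[C@H:6]2O[C@@H:7]1[CH:5]=[CH:1]2`. Read the groups off the drawing. C3 and C8 are joined by a ring double bond. C3 carries the cyano group, and C8 carries the nitro group, with its formal plus on nitrogen and formal minus on one oxygen. C6 and C7 each carry one hydrogen and share the bridging oxygen. C6 sits next to C8, and C7 sits next to C3. The remaining ring carbons, C1 and C5, are joined by another double bond and carry one hydrogen each. C6 is bonded to C1, and C7 to C5. Each of C6 and C7 therefore has one bond into the bridge with the groups and one bond into the bare bridge.

Two bridges, and two ways to shed one. One way out is `N#C[C:3]1=[C:8]([N+](=O)[O-])[C@H:6]2O[C@@H:7]1[CH:5]=[CH:1]2>>N#C[c:3]1[c:8]([N+](=O)[O-])[cH:6]o[cH:7]1.[CH:1]#[CH:5]`. C6-C1 and C7-C5 break in the same step, and C1-C5 leaves as `C#C`. C6-C8 and C3-C7 gain double-bond character in the furan ring of `N#Cc1cocc1[N+](=O)[O-]`, which keeps both groups. The other way out is `N#C[C:3]1=[C:8]([N+](=O)[O-])[C@@H:6]2O[C@H:7]1[CH:5]=[CH:1]2>>N#C[C:3]#[C:8][N+](=O)[O-].o1[cH:6][cH:1][cH:5][cH:7]1`. This drawing starts from the mirror image of the reactant drawn above, but either enantiomer can take either path. Here C6-C8 and C7-C3 break, and C3-C8 leaves with both groups as the alkyne `N#CC#C[N+](=O)[O-]`. C6-C1 and C5-C7 gain double-bond character in plain furan, `c1ccoc1`.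

The forecaster reasoned that the transition state would inherit the electronic matching of the forward cycloaddition. When C3-C8 leaves, the partners would be an electron-rich oxygen diene and an alkyne with two acceptors, which the forecaster judged a well-matched pair. Those acceptors should take up the negative charge building on C3 and C8. When C1-C5 leaves, the furan would be electron-poor and the acetylene unactivated, and the forecaster thought that the transition state would get little help from the substituents. The forecaster expected that the path ejecting the substituted alkyne would have the lower barrier. The forecaster guessed a size for that gap as well.

The level is ωB97M-V/def2-TZVP//B3LYP-D3(BJ)/def2-SVP in the gas phase and the energies are given in electronic energy, unless something else is named; a barrier is counted from the reactant at its lowest located minimum. On the ordering of the two barriers, the blind forecast that the loss of more substituted bridge path would have the lower barrier does not hold: the barrier in electronic energy above the reactant at its lowest located minimum at ωB97M-V/def2-TZVP//B3LYP-D3(BJ)/def2-SVP in the gas phase on the loss of less substituted bridge path, 41.4 kcal/mol, is lower than that on the loss of more substituted bridge path, 42.5 kcal/mol. The blind forecast of 7.0 kcal/mol for the gap by which the loss of more substituted bridge path would lie below the other, both barriers taken in electronic energy above the reactant at its lowest located minimum at ωB97M-V/def2-TZVP//B3LYP-D3(BJ)/def2-SVP in the gas phase, came out 8.1 kcal/mol too large.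

What does each saddle point look like? Take the path that sheds C1-C5. The optimised structure has 2.09 Å for C6-C1 and 2.21 Å for C7-C5 at the transition state of the loss of less substituted bridge path. How far have those bonds come? Bond orders are Wiberg bond orders in the IAO basis, at B3LYP-D3(BJ)/def2-SVP. On average the two breaking bonds stand at 60% of their change in bond order at the transition state of the loss of less substituted bridge path. The same structure shows a synchronicity of 0.96 at the transition state of the loss of less substituted bridge path.

Now the path that sheds C3-C8. Its saddle point has 1.91 Å for C6-C8 and 2.89 Å for C7-C3 at the transition state of the loss of more substituted bridge path. C7-C3 is further along than C6-C8 at the transition state of the loss of more substituted bridge path. On average the two breaking bonds stand at 70% of their change in bond order at the transition state of the loss of more substituted bridge path. Beside that stands a synchronicity of 0.74 at the transition state of the loss of more substituted bridge path.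

Now the verdict on the pair. The loss of less substituted bridge path is favoured over the loss of more substituted bridge path, of the paths computed. In numbers, the barrier in electronic energy above the reactant at its lowest located minimum at ωB97M-V/def2-TZVP//B3LYP-D3(BJ)/def2-SVP in the gas phase of the loss of more substituted bridge path lies 1.1 kcal/mol above that of the loss of less substituted bridge path. Few of the levels tried name the same winner as ωB97M-V/def2-TZVP.

What sets the two saddle points apart? On the progress of the breaking bonds, the mean share of their change in bond order that the two breaking bonds have made at the transition state of the loss of more substituted bridge path, 70%, is larger than that at the transition state of the loss of less substituted bridge path, 60%. On the balance between those two bonds, the synchronicity at the transition state of the loss of less substituted bridge path, 0.96, is larger than that at the transition state of the loss of more substituted bridge path, 0.74. As for position along the path, the transition state is late in both paths.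

Then the product sides, where the reaction energy in electronic energy between the separate, relaxed molecules of the two sides at ωB97M-V/def2-TZVP//B3LYP-D3(BJ)/def2-SVP in the gas phase on the loss of more substituted bridge path, 34.6 kcal/mol, is higher than that on the loss of less substituted bridge path, 17.4 kcal/mol. For the geometry's own level, the barrier in electronic energy above the reactant at its lowest located minimum at B3LYP-D3(BJ)/def2-SVP in the gas phase on the loss of more substituted bridge path, 31.0 kcal/mol, is lower than that on the loss of less substituted bridge path, 37.1 kcal/mol.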